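`FC(F)C1(C(F)F)C[C:9](=[O+:1][O-:4])C1`

Let me work this through. One bond has to be made: C9-O4. C9-O1 drops to a single bond. Nothing in the drawing has to break. I write the step down now, with labels on the reacting atoms: `FC(F)C1(C(F)F)C[C:9](=[O+:1][O-:4])C1>>FC(F)C1(C(F)F)C[C:9]2(C1)[O:4][O:1]2`.

As drawn, from left to right, this step is a closure of a carbonyl oxide to a dioxirane.

I read the left side. It holds a four-membered carbocycle. C9 is one of its atoms. O1 is joined to C9 by a double bond and carries the formal plus charge. O4 is joined to O1 and carries the formal minus charge. So C9, O1 and O4 make a chain of three atoms, with O4 at its open end. The ring carbon across from C9 bears two difluoromethyl groups. Two methylene carbons link that carbon to C9. None of the bonds of those groups stands among the drawn changes.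

I read the right side. C9 now holds both O1 and O4, so a ring closes. The right side has a three-membered ring beside the four-membered one. C9 belongs to both rings. The formal charges are gone.

The drawing takes me this far. The path is still open, and I fix my terms for it. Here the level is B3LYP-D3(BJ)/def2-SVP in the gas phase, energies are told in electronic energy and a barrier is measured from the minimum at the reactant end of the path, save where something else is named. Also, by bond order is meant the Wiberg bond order in the IAO basis.

Along the path the bonds change in one stage. Where does the transition state lie? The transition state lies at 5% of the stretch of the path in which the bonds change. How high is it? The path has a barrier that comes to 19.5 kcal/mol in electronic energy above the minimum at the reactant end of the path at B3LYP-D3(BJ)/def2-SVP in the gas phase. Right beside it stands a barrier that comes to 17.0 kcal/mol in electronic energy above the minimum at the reactant end of the path at ωB97M-V/def2-TZVP//B3LYP-D3(BJ)/def2-SVP in the gas phase. How far has the bond change come at that saddle point? Judged by how far the bond change has come at the transition state, 10% (under 40% early, over 60% late), the transition state is early; the per cent of the stretch says where it lies on the way, which is another measure.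

Now I watch C9-O4. 23% into the stretch of the path in which the bonds change, the electronic energy at B3LYP-D3(BJ)/def2-SVP in the gas phase stands at 18.0 kcal/mol above the minimum at the reactant end of the path; C9-O4 is 1.88 Å long (bond order 0.50). At what point of the stretch has C9-O4 reached the midpoint of its change? C9-O4 reaches half of its change at 40% of the stretch of the path in which the bonds change.

I look at C9-O4 once again. 96% into the stretch of the path in which the bonds change, the electronic energy at B3LYP-D3(BJ)/def2-SVP in the gas phase stands at 9.3 kcal/mol below the minimum at the reactant end of the path; C9-O4 is 1.46 Å long (bond order 0.90). At 96% of that stretch the path is not yet at its end: the energy there lies 13.9 kcal/mol above the minimum at the product end of the path. The step comes out with a -23.2 kcal/mol reaction energy in electronic energy between the minima at the two ends of the path at B3LYP-D3(BJ)/def2-SVP in the gas phase.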